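The bromo member: `O=[C:2]=[CH:7]Br.CC(C)[CH:6]=[O:5]>>CC(C)[C@@H:6]1[C@@H:7](Br)[C:2](=O)[O:5]1`. The fluoro member: `O=[C:2]=[CH:7]F.CC(C)[CH:6]=[O:5]>>CC(C)[C@H:6]1[C@H:7](F)[C:2](=O)[O:5]1`. Read from left to right, both reactions drawn here are of one class: each is a [2+2] cycloaddition of a ketene with a carbonyl compound to a beta-lactone.

One change between the two structures: the halogen on C7, bromine in the bromo member, fluorine in the fluoro member. Worth noting for later: that group sits directly on a reacting atom. C7 is one end of a new bond. The halogen-bearing partner is a ketene: C7 carries the halogen and one hydrogen and is double-bonded to C2, and C2 is double-bonded to its own oxygen. The other partner is the same aldehyde in both members: C6 carries one hydrogen and an isopropyl group and is double-bonded to O5. In both members, C7-C6 forms and C2-O5 forms, while C7-C2 drops to a single bond and C6-O5 drops to a single bond. No bond is drawn as breaking. Each product is a beta-lactone with a four-membered ring. The ring runs C6, C7, C2, O5, with the halogen still on C7, the isopropyl group on C6 and the carbonyl at C2.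

Two barriers that lie 1.0 kcal/mol or less apart count as too close to call; every barrier below is an electronic energy in the gas phase; both levels use one set of geometries, optimised at B3LYP-D3(BJ)/def2-SVP; a barrier means, for both members, the height above the separated molecules. At M06-2X/def2-TZVP the calculation gives 18.7 kcal/mol for the bromo member and 12.3 kcal/mol for the fluoro member; between the two lies a gap of 6.4 kcal/mol, the fluoro member being the lower. For the bromo member the barrier at ωB97M-V/def2-TZVP is 17.7 kcal/mol, for the fluoro member it is 11.3 kcal/mol: the fluoro member has the lower barrier, by 6.4 kcal/mol. The barriers move by -1.0 kcal/mol for the bromo member and by -1.0 kcal/mol for the fluoro member between M06-2X/def2-TZVP and ωB97M-V/def2-TZVP; the gap, the fluoro member's barrier less the bromo member's, stays at -6.4 kcal/mol: unchanged to the tenth. For the 461 pairs counted in this class, which 357 reactions make up, a single barrier moves by a median of 1.0 kcal/mol, the gap of a pair by a median of 0.2 kcal/mol, signs left aside; eight of ten gaps stay within 0.6 kcal/mol; taken over the 335 pairs whose gap is called at M06-2X/def2-TZVP: the same order at ωB97M-V/def2-TZVP in 322, the other order in none, too close to call in 13; this pair is one of those counted. With a further pair of the class in view, what the gap is at M06-2X/def2-TZVP serves as the estimate at ωB97M-V/def2-TZVP, and eight of ten stay within 0.6 kcal/mol of that; a single barrier is another matter: its median move, 1.0 kcal/mol, is at least twice the gap's, 0.2 kcal/mol; these numbers are on the change of level alone, not on how true either level is. The gap of this pair moves by 0.0 kcal/mol, which lies within the 0.6 kcal/mol that covers eight cases of ten; and the order stands: the lower barrier is the fluoro member's at M06-2X/def2-TZVP and at ωB97M-V/def2-TZVP.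

How often such an estimate holds was counted on some computed cases of the class; for further cases it may hold less often.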